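`C/[CH:4]=[N:8]\[C:5](N)=[CH:1]\C`

C4-C1 is the bond I have to make. Nothing is cut outright. The other three bonds only change character. C5-C1 drops to a single bond. C5-N8 rises to a double bond. C4-N8 drops to a single bond.

Let me draw it. The open chain is `C/[CH:4]=[N:8]\[C:5](N)=[CH:1]\C`. C4 carries a methyl group and is doubly bonded to N8. N8 is joined to C5. C5 bears the amino group and is doubly bonded to C1. C1 carries the other methyl group. The chain runs C4, N8, C5, C1, and its two ends are the atoms that must meet. Joining them gives `C[CH:4]1[N:8]=[C:5](N)[CH:1]1C`, a small ring with nitrogen in it. At the saddle point the reacting atoms form a ring of four atoms.

Now I need an energy, and I fix my convention: the level is B3LYP-D3(BJ)/def2-SVP in the gas phase and the energies are given in electronic energy, unless something else is named; a barrier is counted from the minimum at the reactant end of the path. The saddle point and the minima on both sides were optimised there. Each other level is a single point on those structures.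

What is open? How does the barrier of this closure differ when I go to another level? Which way does each shift go, and by how much?

I take the shifts one at a time. I begin by leaving the basis set alone: set against B3LYP-D3(BJ)/def2-SVP, B3LYP/def2-SVP//B3LYP-D3(BJ)/def2-SVP moves the barrier, counted from the minimum at the reactant end of the path, by 0.3 kcal/mol, which counts as about the same, both in electronic energy in the gas phase. Next level on my list: set against B3LYP-D3(BJ)/def2-SVP, M06-2X/def2-TZVP//B3LYP-D3(BJ)/def2-SVP raises the barrier, counted from the minimum at the reactant end of the path, by 2.1 kcal/mol, both in electronic energy in the gas phase. Then the remaining one: set against B3LYP-D3(BJ)/def2-SVP, ωB97M-V/def2-TZVP//B3LYP-D3(BJ)/def2-SVP moves the barrier, counted from the minimum at the reactant end of the path, by 0.3 kcal/mol, which counts as about the same, both in electronic energy in the gas phase.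

Now the barriers themselves, same sequence of levels. My reference value is a barrier of 34.0 kcal/mol in electronic energy above the minimum at the reactant end of the path at B3LYP-D3(BJ)/def2-SVP in the gas phase. The single point beside it yields a barrier of 34.4 kcal/mol in electronic energy above the minimum at the reactant end of the path at B3LYP/def2-SVP//B3LYP-D3(BJ)/def2-SVP in the gas phase. For the third level I write down a barrier of 36.1 kcal/mol in electronic energy above the minimum at the reactant end of the path at M06-2X/def2-TZVP//B3LYP-D3(BJ)/def2-SVP in the gas phase. The fourth entry is a barrier of 34.4 kcal/mol in electronic energy above the minimum at the reactant end of the path at ωB97M-V/def2-TZVP//B3LYP-D3(BJ)/def2-SVP in the gas phase.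

How does the closed ring stand in energy against the open chain? At the geometry's own level the calculation finds a reaction energy of -1.6 kcal/mol in electronic energy between the minima at the two ends of the path at B3LYP-D3(BJ)/def2-SVP in the gas phase. The next single point comes to a reaction energy of -1.6 kcal/mol in electronic energy between the minima at the two ends of the path at B3LYP/def2-SVP//B3LYP-D3(BJ)/def2-SVP in the gas phase. After that I note a reaction energy of -3.2 kcal/mol in electronic energy between the minima at the two ends of the path at M06-2X/def2-TZVP//B3LYP-D3(BJ)/def2-SVP in the gas phase. I finish with a reaction energy of -5.3 kcal/mol in electronic energy between the minima at the two ends of the path at ωB97M-V/def2-TZVP//B3LYP-D3(BJ)/def2-SVP in the gas phase.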